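I begin where the forecaster began, at the drawing. It shows this step: `C/[N:9]=[N+:6](\C)[N-:1]C1CCC1.FC(F)(F)[C:7]#[CH:5]>>C[N:9]1[N:6](C)[N:1](C2CCC2)[CH:5]=[C:7]1C(F)(F)F`

The step drawn here, read from left to right, is a 1,3-dipolar cycloaddition of an azimine to an alkyne.

Partner A is `C/[N:9]=[N+:6](\C)[N-:1]C1CCC1`, which bears N1, N6 and N9, and partner B is `[CH:5]#[C:7]C(F)(F)F`, which bears C5 and C7.

The forecaster reasoned that the anionic N1 would be the nucleophilic end of the dipole. I check that against the drawing. N1 carries the formal negative charge and the cyclobutyl group. N6 carries the formal positive charge and a methyl group. N9 carries a methyl group and is double-bonded to N6. In the alkyne, C7 bears the trifluoromethyl group and C5 bears the hydrogen. Two bonds form, N9-C7 and N1-C5. A five-membered ring closes from N1, N6, N9, C7 and C5. N9-N6 drops to a single bond. C7-C5 starts as a triple bond and ends as a double bond. The cyclobutyl group stays on N1.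

Back to the forecaster's line of thought. The forecaster reasoned that the trifluoromethyl group would drain electron density from the alkyne. C5 should then be the electron-poor site, with the larger coefficient in the acceptor orbital. The forecaster expected N1 to donate into the alkyne at C5. It expected N1-C5 to be considerably more advanced than N9-C7 at the transition state. The forecaster guessed a clearly longer N9-C7 than N1-C5. The forecaster judged the azimine a high-energy, reactive dipole with a small gap to an activated alkyne. It expected a strongly exothermic step because a charge-separated dipole would become a neutral ring. Such a step should have its transition state early on the path. The forecaster inferred a figure for the barrier from the same reasoning.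

Now I leave the drawing and go to the calculation. I need a convention before any energy. What follows is electronic energy at ωB97M-V/def2-TZVP on geometries from B3LYP-D3(BJ)/def2-SVP in the gas phase wherever nothing else is named, with each barrier counted from the separated molecules.

How high is the climb? In the calculation, with the saddle point and the minima on both sides kept as optimised at B3LYP-D3(BJ)/def2-SVP, the barrier in electronic energy above the separated molecules in the gas phase comes to 6.1 kcal/mol at B3LYP-D3(BJ)/def2-SVP, 14.0 kcal/mol at B3LYP/6-31G(d), 6.7 kcal/mol at M06-2X/6-31G(d), 13.7 kcal/mol at ωB97X-D/def2-TZVP and 10.8 kcal/mol at ωB97M-V/def2-TZVP.

The blind forecast of 10.0 kcal/mol for the barrier in electronic energy above the separated molecules at ωB97M-V/def2-TZVP//B3LYP-D3(BJ)/def2-SVP in the gas phase came out 0.8 kcal/mol too low, which counts as a hit.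

I note the other end of the step as well. Between the two sides the calculation reports a reaction energy in electronic energy between the separate, relaxed molecules of the two sides at ωB97M-V/def2-TZVP//B3LYP-D3(BJ)/def2-SVP in the gas phase that comes to -61.7 kcal/mol.

Next I look at the saddle point itself. The path runs in one stage. The optimised structure has a single imaginary frequency of 357i cm-1. What moves in that mode? Of the stretching of the two forming bonds in the imaginary mode, N9-C7 makes up 43%.

I take the two new bonds one at a time, starting with the one on the methylated nitrogen. The saddle point holds an N9-C7 distance of 2.18 Å at the transition state.

The forecast of 2.40 Å for N9-C7 came out 0.22 Å too long.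

Now the bond on the cyclobutyl side. Its computed value is an N1-C5 distance of 2.13 Å.

The forecast of 2.10 Å for N1-C5 came out 0.03 Å too short, which counts as a hit.

I set the two side by side. N1-C5 at the transition state, 2.13 Å, is shorter than N9-C7, 2.18 Å. For scale I go to the finished ring, which has an N9-C7 distance of 1.40 Å at the product end of the path and an N1-C5 distance of 1.44 Å.

What does reaching the saddle point cost each molecule? The electronic distortion energy of partner A at B3LYP-D3(BJ)/def2-SVP in the gas phase, 15.6 kcal/mol, is larger than that of partner B, 12.1 kcal/mol. Against that cost stands an electronic interaction energy of -21.7 kcal/mol between the two distorted partners at the transition state at B3LYP-D3(BJ)/def2-SVP in the gas phase.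

Bonds and charges come next. By bond order is meant the Wiberg bond order in the IAO basis, by charge the IAO charge, at B3LYP-D3(BJ)/def2-SVP.

Does charge pass between the molecules? Partner A has given up 0.15 e of charge at the transition state, and partner B has taken up 0.15 e of charge at the transition state.

I move to the new bonds again, this time by bond order. The bond order of N9-C7 at the transition state, 0.32, and that of N1-C5, 0.35, are about the same. The remaining bonds of the ring stand at an N9-N6 bond order of 1.32 at the transition state, an N6-N1 bond order of 1.30 and a C7-C5 bond order of 2.46.

One question remains. How far along the path does the saddle point lie? N9-C7 stands at 29% of its change in bond order, and N1-C5 stands at 33% of its change in bond order. Averaged, the two forming bonds have made 31% of their change in bond order on average.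

The blind forecast that the transition state would be early holds: this is an early transition state.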